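Begin with what the forecaster could see: the structures, the bonds that change, the level, the medium and what was asked. It could see no number of the calculation. You start from the same view: `COC(=O)[C:7](C)=[N+:4]=[N-:3].CC(=O)OC[C:9]#[C:8]C>>COC(=O)[C@:7]1(C)[N:4]=[N:3][C:9](COC(C)=O)=[C:8]1C`. Read it forward. C7-C8 forms and N3-C9 forms, so a ring of five atoms closes, and C7 carries the methyl group and the ester group in the product.

As drawn, from left to right, this step is a 1,3-dipolar cycloaddition of a diazo compound to an alkyne. Partner A is `COC(=O)[C:7](C)=[N+:4]=[N-:3]`, which bears N3, N4 and C7, and partner B is `C[C:8]#[C:9]COC(C)=O`, which bears C8 and C9.

What would you reason from these structures? The forecaster reasoned that the ester group would withdraw electron density from C7. It judged partner B a weak partner, since neither the methyl group on C8 nor the acetoxymethyl group on C9 would conjugate strongly with the triple bond. The forecaster concluded that this weak alkyne would push the barrier up. It pictured C7 as the nucleophilic end of the dipole and N3 as the electrophilic end. The forecaster thought the alkyne fairly unpolarized. It expected C7-C8 to be the shorter of the two forming bonds at the transition state. Both distances should stay above bonding values. It concluded that the transition state would be central.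

Now to the calculation, and to the convention behind its energies: the level is ωB97M-V/def2-TZVP//B3LYP-D3(BJ)/def2-SVP in the gas phase, the energies are given in electronic energy and a barrier is counted from the separated molecules, unless something else is named. How high is the climb? Keeping the structures of the saddle point and of the minima on both sides as B3LYP-D3(BJ)/def2-SVP gave them, the barrier in electronic energy above the separated molecules in the gas phase is 12.0 kcal/mol at B3LYP-D3(BJ)/def2-SVP, 23.7 kcal/mol at B3LYP/6-31G(d), 12.3 kcal/mol at PBE0-D3(BJ)/def2-SVP, 16.9 kcal/mol at PBE0-D3(BJ)/def2-TZVP and 17.8 kcal/mol at ωB97M-V/def2-TZVP. The blind forecast of 21.5 kcal/mol for the barrier in electronic energy above the separated molecules at ωB97M-V/def2-TZVP//B3LYP-D3(BJ)/def2-SVP in the gas phase lies 3.7 kcal/mol over the calculated value.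

Where does the step end up? The calculation arrives at a -52.3 kcal/mol reaction energy at ωB97M-V/def2-TZVP//B3LYP-D3(BJ)/def2-SVP in the gas phase, in electronic energy, between the separate, relaxed molecules of the two sides. Which pair of frontier orbitals lies closer? The gap from the HOMO of partner B to the LUMO of partner A at B3LYP-D3(BJ)/def2-SVP, 5.3 eV, is smaller than the gap from the HOMO of partner A to the LUMO of partner B at B3LYP-D3(BJ)/def2-SVP, 6.6 eV.

Turn to the top of the path. The calculation locates a saddle point with a single imaginary frequency of 449i cm-1, and the path runs in one stage. Its reacting atoms form a ring of five atoms, and the carbonyl group on C7 is s-trans.

Look at the new carbon-carbon bond: the optimised structure has a C7-C8 distance of 2.28 Å at the transition state. The forecast of 2.25 Å for C7-C8 is 0.03 Å shorter than the calculated value and counts as a hit. On the nitrogen side you find an N3-C9 distance of 2.19 Å. The forecast of 2.50 Å for N3-C9 is 0.31 Å longer than the calculated value. The forecast that C7-C8 would be the shorter of the two forming bonds does not hold. For scale, the path ends with a C7-C8 distance of 1.51 Å at the product end of the path and an N3-C9 distance of 1.43 Å.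

Does the imaginary mode stretch both forming bonds? Of the stretching of the two forming bonds in the imaginary mode, C7-C8 makes up 55%, and of the stretching of the two forming bonds in the imaginary mode, N3-C9 makes up 45%.

How far have the bonds come? You need one more convention for that: the bond orders are of Wiberg's kind, in the IAO basis and the charges are IAO charges, at B3LYP-D3(BJ)/def2-SVP. For the forming pair, the bond order of C7-C8 at the transition state, 0.29, and that of N3-C9, 0.31, are about the same. Inside the two partners the saddle point shows C8-C9 with a bond order of 2.43 at the transition state, N4-N3 with a bond order of 2.27 and C7-N4 with a bond order of 1.23. And the charge? Partner A has given up 0.04 e of charge at the transition state, and partner B has taken up 0.04 e of charge at the transition state.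

Where on the path does all of this put the saddle point? The two forming bonds have made 29% of their change in bond order on average at the transition state. The blind forecast that the transition state would be central does not hold: this is an early transition state.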